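`Fc1ccccc1[C:8]#[N+:9][S-:1].CS[C:6]#[CH:7]>>CS[c:6]1[s:1][n:9][c:8](-c2ccccc2F)[cH:7]1`

`Fc1ccccc1[C:8]#[N+:9][S-:1].COC[C:6]#[CH:7]>>COC[c:6]1[s:1][n:9][c:8](-c2ccccc2F)[cH:7]1`

As drawn, from left to right, either reaction is a 1,3-dipolar cycloaddition of a nitrile sulfide to an alkyne.

The single change between the two structures is one group on the alkyne: a methylthio group in the methylthio member, a methoxymethyl group in the methoxymethyl member. In the methylthio member the sulfur atom of that group is bonded straight to C6 and carries a methyl group; in the methoxymethyl member a methylene carbon is bonded to C6, and an oxygen atom links that carbon to a methyl group. Both members share the same nitrile sulfide. Its chain runs from C8 through N9 to S1, with a triple bond C8-N9, a formal positive charge on N9 and a formal negative charge on S1. C8 carries a phenyl ring with a fluorine atom on the ring carbon next to the point of attachment. In each alkyne, C6 and C7 are joined by a triple bond, and C7 bears a hydrogen atom. Two bonds form in either reaction, C8-C7 and S1-C6, and no bond breaks. S1-C6 forms at the very atom that carries the changed group. Each product is a five-membered isothiazole ring. Its ring atoms run S1, N9, C8, C7, C6; C8 holds the fluorophenyl ring, C7 its hydrogen atom, and C6 the changed group.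

Every barrier below is an electronic energy in the gas phase; either member's barrier starts from the separated molecules; gaps of 1.0 kcal/mol or less are left uncalled; the geometries come from B3LYP-D3(BJ)/def2-SVP for both levels. The methylthio member comes to a barrier of 12.0 kcal/mol at M06-2X/def2-TZVP, the methoxymethyl member to one of 10.9 kcal/mol; the methoxymethyl member's is the lower by 1.1 kcal/mol. At ωB97M-V/def2-TZVP the calculation gives 10.2 kcal/mol for the methylthio member and 9.1 kcal/mol for the methoxymethyl member: the two lie 1.1 kcal/mol apart, and the methoxymethyl member has the lower barrier. Between M06-2X/def2-TZVP and ωB97M-V/def2-TZVP the two barriers move by -1.8 kcal/mol (the methylthio member) and -1.8 kcal/mol (the methoxymethyl member); the gap, the methoxymethyl member's barrier less the methylthio member's, stays at -1.1 kcal/mol: unchanged to the tenth. For the 363 pairs counted in this class, which 281 reactions make up, a single barrier moves by a median of 1.9 kcal/mol, the gap of a pair by a median of 0.1 kcal/mol, signs left aside; eight of ten gaps stay within 0.4 kcal/mol; of the 131 pairs whose gap is called at M06-2X/def2-TZVP, the order at ωB97M-V/def2-TZVP is the same in 108, the reverse in none and too close to call in 23; this pair is one of those counted. As for a further pair of this class, what the gap is at M06-2X/def2-TZVP serves as the estimate at ωB97M-V/def2-TZVP, and eight of ten stay within 0.4 kcal/mol of that; a single barrier is another matter: its median move, 1.9 kcal/mol, is at least twice the gap's, 0.1 kcal/mol; these numbers leave aside how near either level comes to the truth. Worked on this pair: a move of 0.0 kcal/mol, within the allowance of 0.4 kcal/mol; the pair's order holds: the methoxymethyl member has the lower barrier at M06-2X/def2-TZVP and at ωB97M-V/def2-TZVP.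

How often such an estimate holds was counted on some computed cases of the class; for further cases it may hold less often.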